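Which groups sit on the reacting atoms of `C[O:2][C:9][O:1]C.CN(C)C(=O)[C:3](C)=[CH2:7]>>CN(C)C(=O)[C@@:3]1(C)[C@:9]([O:2]C)([O:1]C)[CH2:7]1`? Three carbons react: C9, C3 and C7. C9 bears two methoxy groups, one through O1 and one through O2, and it carries no hydrogen. C3 bears a methyl group and the carbonyl carbon of a dimethylamide group, and it is doubly bonded to C7. C7 is a methylene end, with two hydrogens and no other substituent.

What are the two molecules? The species `C[O:2][C:9][O:1]C` is the carbene: its central carbon C9 has two bonds as drawn, one to O1 and one to O2, and each of these oxygens holds a methyl group. The species `[CH2:7]=[C:3](C)C(=O)N(C)C` is the alkene. Its carbonyl carbon stands next to C3 and holds the oxygen and the nitrogen of the amide, and that nitrogen holds two methyl groups.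

What comes out? The product `COC1(OC)C[C@@]1(C)C(=O)N(C)C` is a single molecule that holds a three-membered ring of C3, C7 and C9. Every atom of both starting molecules is still there. On the ring, C9 carries the two methoxy groups, C3 the methyl and dimethylamide groups, and C7 its two hydrogens.

What kind of step is this?

The step drawn here, read from left to right, is an addition of a singlet carbene to an alkene (cyclopropanation).

Which bonds change? C9-C7 forms and C9-C3 forms, so two new bonds close the ring, and both of them start from C9. C7-C3 drops to a single bond. The bonds O2-C9 and C9-O1 are drawn single on both sides of the arrow, and the methoxy groups stay on C9 throughout. As drawn, C9 goes from two bonds to four, and nothing leaves the molecule.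

Are the two new bonds alike? As drawn, they end at different carbons. C9-C7 ends at the methylene carbon, which has two hydrogens. C9-C3 ends at the carbon that bears the methyl group and the dimethylamide group.

How far have C9-C7 and C9-C3 come at the saddle point, and where does this step stand among its like?

How far a bond has come means the share that it has made of its change in Wiberg bond order between the path's two ends; energies are electronic, at B3LYP-D3(BJ)/def2-SVP, in the gas phase, counted from the complex of the two partners. 9.5 kcal/mol is the barrier, -34.3 kcal/mol the reaction energy. The saddle point has C9-C7 at 2.01 Å (bond order 0.45) and C9-C3 at 2.71 Å (bond order 0.22). The 40 steps of its class, computed alike, have a median of 34% for how far the two forming bonds have come at the saddle point, and eight of ten lie between 24% and 38%; here it is 35% on the mean: this step lies inside that span. Cut in two at their median reaction energy, -47.4 kcal/mol, these steps part so: the more downhill half has its saddle points at a median of 36%, the other half at 32%: 4 points apart, the more downhill half the further along, but step by step the tie runs the other way (a correlation of +0.31 between reaction energy and progress): in this class the two halves do not part clearly; this step is of the less downhill half. Three classes, computed alike and ordered by their median reaction energies, each with that median and, behind it, the median of how far the bonds have come at its saddle points: this step's class, 40 steps: -47.4 kcal/mol, 34%; a haloboration of an alkyne, boron and the halogen adding to one side over four centres, 35 steps: -12.2 kcal/mol, 41%; an electrocyclic ring opening of a cyclobutenone to a vinylketene, 709 steps: -1.0 kcal/mol, 59%. A next step of this step's class has 10 points to allow for around the class's median: eight of ten or more of its steps keep within that.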